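The bonds to be made in `[F:5][C:6][F:3].CC(C)(CC#N)[C:1]#[CH:4]>>CC(C)(CC#N)[C:1]1=[CH:4][C@@:6]1([F:5])[F:3]` are C6-C4 and C6-C1. As drawn, from left to right, this step is an addition of a singlet carbene to an alkyne (a cyclopropene forms). The carbene is `[F:5][C:6][F:3]`: its carbon, C6, carries F5 and F3 and has no other substituent, and both new bonds end on this atom. The alkyne is `[CH:4]#[C:1]C(C)(C)CC#N`. Its triple bond runs between C1 and C4, at the end of the chain. C4 is the terminal carbon and bears one hydrogen. C1 is attached to a carbon with two methyl groups and a methylene group, and that methylene group bears the cyano group. C4-C1 is drawn as a triple bond on the left and as a double bond on the right. The product is `CC(C)(CC#N)[C:1]1=[CH:4][C:6]1([F:5])[F:3]`, in which C1, C4 and C6 make a three-membered ring. In that ring, C6 is the saturated carbon. The barriers told here are electronic energies, all at B3LYP-D3(BJ)/def2-SVP; as its zero a barrier has the separated molecules; every structure stays as optimised in the gas phase; a solvent model changes the energy alone. This step's barrier stands at 4.4 kcal/mol in the gas phase and at 5.9 kcal/mol in a conductor-like polarizable continuum model of acetonitrile; that makes a shift of +1.5 kcal/mol. Looking at all 101 counted steps of this class, eight of ten shifts lie from +0.9 kcal/mol to +1.7 kcal/mol, around a median of +1.3 kcal/mol; this step belongs to those counted and lies within that span. Should a further step of the class come up, add 1.3 kcal/mol to the value in the gas phase, and the result estimates that step's barrier in the conductor-like model of acetonitrile, in most cases within 0.4 kcal/mol, the farthest that the span runs from its median; the margin speaks of the shift alone and leaves open whether the continuum model is right. This step's barrier by the rule is 4.4 kcal/mol plus 1.3 kcal/mol, which is 5.7 kcal/mol; in the conductor-like model of acetonitrile the calculation finds 5.9 kcal/mol, and that leaves 0.2 kcal/mol, inside the margin; with nothing added the gap would be 1.5 kcal/mol.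

How often such an estimate holds was counted on some computed cases of the class; for further cases it may hold less often.

This step's gas-phase barrier is better taken from ωB97M-V/def2-TZVP, which on the same geometries gives 11.4 kcal/mol.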